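The forecaster could see the drawn structures, the list of bonds that change, and the method to be used; it could see no energy, no length and no bond order. The reactant is `[H]/N=[C:2](/C)[O:3][C:5](=C)[OH:7]`. In it the carbon C2 carries an imino group, a methyl group and the bridging oxygen O3. O3 leads on to C5, which bears a terminal methylene group and the hydroxyl oxygen O7. The products are `[H]/N=[C:2](/C)[OH:7]` and `C=[C:5]=[O:3]`. Reading one side against the other, C2-O7 forms, C2-O3 breaks and C5-O7 breaks, while O3 stays on C5. The hydroxyl group therefore moves as a whole from C5 to C2, and its hydrogen remains on O7 throughout. The reacting atoms C2, O3, C5 and O7 form a ring of four atoms at the transition state.

From these structures the forecaster reasoned toward a barrier. It reasoned that a tight ring with two bonds between heavy atoms breaking and only one forming should be costly. The forecaster thought that the lone pairs on both oxygens would relieve part of that cost. It also expected the methyl and imino groups on C2 to steady a developing positive character there, and it judged the hydroxyl oxygen to be a reasonable internal nucleophile. The forecaster assumed that giving up the conjugated arrangement to make a cumulene would make the step run uphill. The forecaster inferred that an uphill step should have its transition state shifted toward the products. On the geometry, the forecaster expected the bond from C2 to the departing oxygen to be well stretched, and it expected the new bond from C2 to the arriving oxygen to be already fairly short.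

The geometry comes first. The bond that has to close is C2-O7, which ends as an ordinary single bond, with C2-O7 measuring 1.36 Å at the product end of the path. The optimised saddle point has C2-O7 measuring 1.82 Å at the transition state. For this contact, the forecast of 1.72 Å for C2-O7 was 0.10 Å too short, which counts as a hit. The bond that has to open is C2-O3, and the starting minimum has C2-O3 measuring 1.39 Å at the reactant end of the path. At the top of the path the calculation finds C2-O3 measuring 2.14 Å at the transition state. The forecast of 1.95 Å for C2-O3 was 0.19 Å too short. The third bond of the ring, C5-O7, goes from C5-O7 measuring 1.35 Å at the reactant end of the path to C5-O7 measuring 1.52 Å at the transition state.

How far has each bond come in electronic terms? A convention is needed here: by bond order is meant the Wiberg bond order in the IAO basis, by charge the IAO charge, at B3LYP-D3(BJ)/def2-SVP. On this scale C2-O3 has made 80% of its change in bond order at the transition state, whereas C2-O7 has made 41% of its change in bond order. For the bond that ties the hydroxyl group to C5, C5-O7 has made 31% of its change in bond order. The remaining link of the ring, between C5 and the oxygen that it keeps, shows a C5-O3 bond order of 1.45. In sequence, along the path C2-O3 changes before C2-O7, and along the path C2-O3 changes before C5-O7. The oxygen that leaves C2 carries a charge of -0.33 e on O3 at the reactant end of the path and a charge of -0.52 e on O3 at the transition state; the carbon it leaves carries a charge of 0.36 e on C2 at the reactant end of the path and a charge of 0.39 e on C2 at the transition state. Over the whole ring, the three forming and breaking bonds have made 51% of their change in bond order on average. As to where the saddle point lies between the two ends, the blind forecast that the transition state would be late does not hold: the saddle point is central.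

The last question is the height of the climb. The convention for energies is this: unless something else is named, an energy here is an electronic energy at ωB97M-V/def2-TZVP on geometries from B3LYP-D3(BJ)/def2-SVP in the gas phase, and a barrier is counted from the minimum at the reactant end of the path. The two ends of the path are linked by a reaction energy in electronic energy between the minima at the two ends of the path at ωB97M-V/def2-TZVP//B3LYP-D3(BJ)/def2-SVP in the gas phase that comes to 3.2 kcal/mol. Between them the four-atom ring costs a barrier of 52.3 kcal/mol in electronic energy above the minimum at the reactant end of the path at ωB97M-V/def2-TZVP//B3LYP-D3(BJ)/def2-SVP in the gas phase. Against this value, the blind forecast of 40.0 kcal/mol for the barrier in electronic energy above the minimum at the reactant end of the path at ωB97M-V/def2-TZVP//B3LYP-D3(BJ)/def2-SVP in the gas phase was 12.3 kcal/mol too low.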